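Bonds to make in `c1c(ccc(c1)-c1c(C)nc2c(n1)cc(NC[C:5]#[CH:8])cc2)F.C1CCC(CC1)[N:9]=[N+:4]=[N-:3]>>Cc1c(-c2ccc(cc2)F)nc2c(n1)ccc(c2)NC[c:5]1[n:9](C2CCCCC2)[n:4][n:3][cH:8]1`: C8-N3 and C5-N9. Nothing is drawn as breaking outright. C8-C5 is a triple bond in the reactant and a ring bond in the product. N9-N4 and N4-N3 are the azide's drawn double bonds, and both are ring bonds in the product.

The reaction is a cycloaddition of an azide to a terminal alkyne that gives the 1,5-triazole.

Now the neighbours of each reacting atom. C8 is the terminal alkyne carbon and carries its hydrogen on both sides of the arrow. C5 carries a methylene group, and that methylene is bonded to an amine nitrogen on the fused ring system, which also bears the methyl and fluorophenyl groups. Those groups stand several bonds from the reacting atoms. On the azide, N9 carries the cyclohexyl ring, N4 is the central nitrogen with the formal plus charge, and N3 is the terminal nitrogen with the formal minus charge.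

Reading the ring off the product: C5, C8, N3, N4 and N9 close on each other, so the carbon with the methylene group sits right beside the nitrogen with the cyclohexyl ring. The product holds a five-membered triazole ring.

Open questions for the saddle point. How long are the forming bonds? Is one of them shorter? What has happened to the alkyne and azide bonds in that same picture? Does charge move between the molecules, and in which direction? How high is the barrier? The neural network potential OrbMol v2 yielded both geometries and energies. The potential was trained to match ωB97M-V with def2-TZVPD. Energies and geometries both include a correction from a small network taught on like steps at the potential's target DFT level.

Lengths come next. C8-N3 in the transition state, 2.11 Å, is shorter than C5-N9, 2.15 Å. The closed ring has C8-N3 measuring 1.35 Å at the end of the path and a C5-N9 distance of 1.36 Å at the path's end.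

Note for later me: charges and Wiberg bond orders stem from GFN2-xTB. The forming bonds show a bond order of 0.29 for C8-N3 in the transition state and a bond order of 0.24 for C5-N9. The alkyne bond comes out with a bond order of 2.58 for C8-C5. The azide's bonds appear with a bond order of 1.48 for N9-N4 and a bond order of 2.05 for N4-N3.

Which molecule gives electrons to the other? In the calculation, the substrate has given up electron density at the saddle point, and the cyclohexyl azide has taken up electron density at the saddle point.

Now the energies: counting starts at the complex of both partners, with gas-phase electronic energy.

For this step the computed height is a 25.5 kcal/mol barrier. And closing the ring? That comes with a reaction energy of -68.2 kcal/mol from start to end of the path. The start is one located arrangement of the partners, in one conformer, which need not be the lowest.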